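The step as drawn is `C[CH2:3][OH:9].Clc1ccc(C[CH:4]=[O:8])cc1>>C[CH:3]=[O:9].Clc1ccc(C[CH2:4][OH:8])cc1`. On the left stand two molecules. In the alcohol, C3 carries a methyl group, a hydrogen, H3 and O9, and O9 carries H9. In the other partner, C4 is a carbonyl carbon: it carries a hydrogen, is double-bonded to O8, and is joined through a methylene group to a benzene ring with a chlorine atom at the opposite ring position. No other group sits on the reacting atoms.

As drawn, from left to right, this step is an uncatalysed transfer of two hydrogens from an alcohol to a carbonyl group.

Which bonds must change? H3 passes from C3 to C4, and H9 passes from O9 to O8. H3-C4 and H9-O8 form; H3-C3 and O9-H9 break. C3-O9 rises to a double bond, and C4-O8 drops to a single bond.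

How high is the saddle point of this step? Unless something else is named, barriers are counted from the separated molecules and given in electronic energy, in the gas phase, at ωB97M-V/def2-TZVP//B3LYP-D3(BJ)/def2-SVP. The calculation finds a barrier of 26.6 kcal/mol above the separated molecules, in electronic energy at ωB97M-V/def2-TZVP//B3LYP-D3(BJ)/def2-SVP in the gas phase.

Is that the only height this saddle point can be given? The two partners can also be taken together as a complex, and that minimum at the reactant end of the path is a second starting point for the count. From there the same saddle point has a barrier of 34.7 kcal/mol above the complex of the two partners, in electronic energy at ωB97M-V/def2-TZVP//B3LYP-D3(BJ)/def2-SVP in the gas phase.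

How far apart do the two starting points lie? Counted from the complex of the two partners the barrier in electronic energy at B3LYP-D3(BJ)/def2-SVP in the gas phase is 12.8 kcal/mol higher than counted from the separated molecules. One caution: in a basis of this size each partner borrows the other's basis functions once the two are close, which lowers the complex and the transition state by a few kcal/mol against the separated molecules (basis-set superposition).

What happens when the structures stay as they are and only the energy method is exchanged? On the geometries optimised at B3LYP-D3(BJ)/def2-SVP, the saddle point's and those of the minima on both sides, the barrier in electronic energy above the separated molecules in the gas phase comes to 18.2 kcal/mol at B3LYP-D3(BJ)/def2-SVP, 25.7 kcal/mol at ωB97X-D/6-311+G(d,p), 21.6 kcal/mol at ωB97X-D/def2-SVP, 25.4 kcal/mol at ωB97X-D/def2-TZVP and 26.6 kcal/mol at ωB97M-V/def2-TZVP.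

How does each of the other methods stand against the one that produced the geometries? The comparison can be taken one method at a time. Set against B3LYP-D3(BJ)/def2-SVP, ωB97X-D/def2-SVP//B3LYP-D3(BJ)/def2-SVP raises the barrier, counted from the separated molecules, by 3.4 kcal/mol; both barriers are in electronic energy in the gas phase. Next, set against B3LYP-D3(BJ)/def2-SVP, ωB97X-D/6-311+G(d,p)//B3LYP-D3(BJ)/def2-SVP raises the barrier, counted from the separated molecules, by 7.5 kcal/mol; both barriers are in electronic energy in the gas phase. Then, set against B3LYP-D3(BJ)/def2-SVP, ωB97X-D/def2-TZVP//B3LYP-D3(BJ)/def2-SVP raises the barrier, counted from the separated molecules, by 7.2 kcal/mol; both barriers are in electronic energy in the gas phase.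

Where does the step lead? The drawn products are `C[CH:3]=[O:9]`, which holds C3 and O9 in its carbonyl group, and `[OH:8][CH2:4]Cc1ccc(Cl)cc1`, which holds the former H3 on C4 and the former H9 on O8. The carbon skeletons of both partners are unchanged, and the two hydrogens have changed molecule. What remains is the energy between the two ends of the path.

The step shows a reaction energy of -0.7 kcal/mol between the minima at the two ends of the path, in electronic energy at ωB97M-V/def2-TZVP//B3LYP-D3(BJ)/def2-SVP in the gas phase.

The path shows a reaction energy of 0.1 kcal/mol between the minima at the two ends of the path, in electronic energy at B3LYP-D3(BJ)/def2-SVP in the gas phase.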